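I start with the drawings. Here is the cyclopropyl member: `c1ccc([N-:4][N+:7]#[C:9]C2CC2)cc1.[CH2:6]=[O:2]>>c1ccc([N:4]2[N:7]=[C:9](C3CC3)[O:2][CH2:6]2)cc1`. Here is the difluoromethyl member: `FC(F)[C:9]#[N+:7][N-:4]c1ccccc1.[CH2:6]=[O:2]>>FC(F)[C:9]1=[N:7][N:4](c2ccccc2)[CH2:6][O:2]1`. I read the chain in each: C9 is joined to N7, and N7 is joined to N4. N7 carries a formal plus charge and N4 a formal minus charge. N4 bears a phenyl ring in both members. The partner in both is `[CH2:6]=[O:2]`. I count the new bonds: C9-O2 forms and N4-C6 forms. O2-C6 drops to a single bond, and N7-C9 drops from a triple to a double bond. The chain and the partner close up, so a five-membered ring results. Now the change. Cyclopropyl gives way to difluoromethyl, and that group sits directly on C9, an atom that gains a bond. I see one change in the structure, and I keep it in view. What does it do to the barrier? What do I find at C9, at O2 and at N4?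

I fix my terms for the energies: unless something else is named, an energy here is an electronic energy at ωB97M-V/def2-TZVP on geometries from B3LYP-D3(BJ)/def2-SVP in the gas phase and a barrier is counted from the separated molecules. In the calculation, from the cyclopropyl member to the difluoromethyl member the barrier in electronic energy above the separated molecules at ωB97M-V/def2-TZVP//B3LYP-D3(BJ)/def2-SVP in the gas phase goes up by 6.8 kcal/mol, from -2.7 kcal/mol to 4.1 kcal/mol. I check the same pair with the geometry's own method: the barrier in electronic energy above the separated molecules at B3LYP-D3(BJ)/def2-SVP in the gas phase for the cyclopropyl member, -4.4 kcal/mol, is lower than that for the difluoromethyl member, 1.4 kcal/mol.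

Now I go to the two transition states. I fix my terms again: the bond orders are of Wiberg's kind, in the IAO basis and the charges are IAO charges, at B3LYP-D3(BJ)/def2-SVP. I begin at C9, the atom carrying the group. The charge on C9 at the transition state of the difluoromethyl member, 0.10 e, is more negative than that at the transition state of the cyclopropyl member, 0.20 e. I move to O2, the partner's atom in the new bond to C9. The charge on O2 at the transition state of the cyclopropyl member, -0.48 e, is more negative than that at the transition state of the difluoromethyl member, -0.44 e. Then I go to N4, at the other end of the chain. The charge on N4 at the transition state of the cyclopropyl member, -0.21 e, is more negative than that at the transition state of the difluoromethyl member, -0.17 e.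

How evenly do the bonds change? The synchronicity at the transition state of the difluoromethyl member, 0.85, is larger than that at the transition state of the cyclopropyl member, 0.74. And C6, with the progress of the two new bonds? The two members are about the same in the mean share of their change in bond order that the two forming bonds have made and the charge on C6, all at the transition state. Where on the path do I stand at these saddle points? The transition state is early in both members. Where does the step end? The reaction energy in electronic energy between the separate, relaxed molecules of the two sides at ωB97M-V/def2-TZVP//B3LYP-D3(BJ)/def2-SVP in the gas phase for the cyclopropyl member, -61.9 kcal/mol, and that for the difluoromethyl member, -61.7 kcal/mol, are about the same.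

I have one question left. Does the charge on O2 go along with the barrier here?

In this pair the lower barrier in electronic energy above the separated molecules at ωB97M-V/def2-TZVP//B3LYP-D3(BJ)/def2-SVP in the gas phase goes with the more negative charge on O2 at the transition state.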